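`[CH:3]#[N+:6][O-:8].CC(=O)C1=CC(=O)[CH:2]=[CH:4]C1=O`

Five atoms make up the ring in which the bonds change, and each of them deserves a check against the drawing: C3, N6 and O8 from one molecule, C2 and C4 from the other. The step as drawn is `[CH:3]#[N+:6][O-:8].CC(=O)C1=CC(=O)[CH:2]=[CH:4]C1=O>>CC(=O)C1=CC(=O)[C@H:2]2[CH:3]=[N:6][O:8][C@H:4]2C1=O`. Start with `[CH:3]#[N+:6][O-:8]`: C3 carries one hydrogen and a triple bond to N6, N6 bears the positive formal charge, and O8, attached to N6, bears the negative one. Now take `CC(=O)C1=CC(=O)[CH:2]=[CH:4]C1=O`: a six-membered carbon ring with two ring carbonyl groups and an acetyl group. C2 and C4 are joined by a double bond, and each of them has a ring carbonyl carbon as its neighbour. The acetyl group sits on a carbon of the other ring double bond.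

The step drawn here, read from left to right, is a 1,3-dipolar cycloaddition of a nitrile oxide to an alkene.

Compare the two sides of the arrow. Two bonds form, C3-C2 and O8-C4, and the five atoms close into a new ring that shares C2 and C4 with the old one. C2-C4 drops to a single bond. C3-N6 stands as a double bond on the right-hand side, where it was triple on the left. On that right-hand side, neither N6 nor O8 bears a formal charge. A drawing gives the two ends of the path; for what lies between them, the terms have to be stated, and stated once. Unless the sentence names something else, read every energy as electronic energy at B3LYP-D3(BJ)/def2-SVP in the gas phase and every barrier as measured from the complex of the two partners. Bond orders are Wiberg bond orders in the IAO basis.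

What separates C3 from C2, and O8 from C4, on the climb? 25% into the stretch of the path in which the bonds change, the electronic energy at B3LYP-D3(BJ)/def2-SVP in the gas phase stands at 13.1 kcal/mol above the complex of the two partners; C3-C2 is 2.26 Å long (bond order 0.21), O8-C4 is 2.42 Å long (0.14).

Where does the transition state lie? The transition state lies at 35% of the stretch of the path in which the bonds change.

How high does that point stand? The climb comes out as a barrier of 14.1 kcal/mol at B3LYP-D3(BJ)/def2-SVP in the gas phase, in electronic energy, above the complex of the two partners. Beside it stands a barrier of 16.8 kcal/mol at ωB97M-V/def2-TZVP//B3LYP-D3(BJ)/def2-SVP in the gas phase, in electronic energy, above the complex of the two partners.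

Is this transition state early or late, and by what measure? Early or late is judged here by the bond orders: on average the two forming bonds have come 29% of their way at the transition state (early under 40%, late over 60%), which makes it early; the place on the way, in per cent of the stretch, is a second measure. The path has a single stage.

The atoms to hold to account stay the same: C3 and C2, O8 and C4. Past the barrier, what lengths and bond orders do C3-C2 and O8-C4 carry? 97% into the stretch of the path in which the bonds change, the electronic energy at B3LYP-D3(BJ)/def2-SVP in the gas phase stands at 20.3 kcal/mol below the complex of the two partners; C3-C2 is 1.53 Å long (bond order 0.95), O8-C4 is 1.64 Å long (0.81). From the point at 97% of that stretch the energy has 5.5 kcal/mol yet to fall to the minimum at the product end of the path. The step as drawn has a reaction energy of -25.8 kcal/mol at B3LYP-D3(BJ)/def2-SVP in the gas phase, in electronic energy, between the minima at the two ends of the path. B3LYP-D3(BJ)/def2-SVP puts this step's reaction energy too high: on the same geometries ωB97M-V/def2-TZVP gives -35.0 kcal/mol.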